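`C[C:7](C)=[C:2](O)[C:5](=O)[CH3:9]`

C9-C7 to make and C9-C5 to break: that is the job in `C[C:7](C)=[C:2](O)[C:5](=O)[CH3:9]>>C[C:7](C)([C:2](O)=[C:5]=O)[CH3:9]`. By its class are meant the steps of two public data sets, computed anew, that share its pattern of bonds formed, broken and changed in order between the same elements.

The starting material is a small open chain of six carbons with no ring in it. C2 and C7 are joined by a carbon-carbon double bond, and C2 carries a hydroxyl group, so this end of the molecule is an enol. C7 carries two methyl groups beside its link to C2. Next to the enol stands a ketone: C5 has a doubly bonded oxygen and is joined to C2 on one side and to the methyl carbon C9 on the other.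

C9 starts out on C5 and has to end up on C7, and those two atoms are both attached to C2. The methyl group C9 changes its carbon partner and takes its three hydrogens with it. The hydroxyl group plays no part in the bond list, and its hydrogen stays on its oxygen. At the saddle point the reacting atoms form a ring of four atoms: C9, C5, C2 and C7.

In the same step C9-C7 forms and C9-C5 breaks, while C2-C5 rises to a double bond and C2-C7 drops to a single bond. The product is a ketene. C7 now bears three methyl groups, which makes a tert-butyl group on C2, and C5 bears just two partners, its oxygen and C2, with a double bond to each.

Electronic energies in the gas phase, barriers from the minimum at the reactant end of the path; both levels on geometries from B3LYP-D3(BJ)/def2-SVP. At M06-2X/def2-TZVP this step's barrier is 86.5 kcal/mol, at ωB97M-V/def2-TZVP 85.1 kcal/mol: a move by -1.4 kcal/mol. Of its class 808 steps are computed alike: for them that move has a median of +0.4 kcal/mol, and eight of ten lie between -1.1 kcal/mol and +2.2 kcal/mol: this step lies under the lower end of that span. A small median move, +0.4 kcal/mol: what counts on a next step of this class computed alike is the allowance, 1.8 kcal/mol around the barrier at M06-2X/def2-TZVP with the median added: it held in eight of ten or more of these steps. On this step itself 86.5 kcal/mol with the median added gives 86.9 kcal/mol, 1.8 kcal/mol from the 85.1 kcal/mol at ωB97M-V/def2-TZVP: within that allowance; the allowance is the longer of the span's two sides, so a step beyond the span's nearer end can still lie within the allowance; taken as it is, the barrier at M06-2X/def2-TZVP misses that at ωB97M-V/def2-TZVP by 1.4 kcal/mol; this step is one of the 808 steps counted.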